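A: What happens in this step, and what does it cost: `[c:1]1c(OC[CH:8]=[CH2:9])c(c(O[C@@H]2O[C@@H]([C@H]([C@@H]([C@H]2O)O)O)CO)c(c1C(C)C)C(=O)SC)C>>O[C@@H]1[C@H]([C@H](O)[C@H](O[C@H]1Oc1c(c2[c:1](c(c1C(SC)=O)C(C)C)[CH2:9][CH:8]CO2)C)CO)O`?

B: How high is the barrier between the radical carbon C1 and a bond to C9? Let us read the drawing patiently before any number comes in. C1 is the ring carbon that carries the unpaired electron and bears no substituent. On one side of it stands the ring carbon bearing the isopropyl group, and on the other the ring carbon bearing the oxygen of the allyl chain. From that oxygen the chain runs to a methylene carbon, then to C8, then to the terminal carbon C9, with a double bond between C8 and C9. In the drawn product C9-C1 is a new bond and C9-C8 turns into a single bond. The unpaired electron now sits on C8, and no bond breaks as drawn. The step is an attack of an aryl radical on an allyl group that closes a six-membered ring. The new ring holds C1, C9, C8, the methylene carbon, the oxygen and the ring carbon bearing that oxygen.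

Two questions arise at the saddle point. How close are C9 and C1 there? And what has become of the double bond between C9 and C8? The computation finds C9-C1 measuring 2.31 Å in the transition state and a C9-C8 distance of 1.34 Å at the transition state. Compare a C9-C8 distance of 1.32 Å in the path's first minimum. Set against both stand a C9-C1 distance of 1.52 Å in the path's last minimum and a C9-C8 distance of 1.49 Å at the end of the path.

Now the height: the zero is the minimum on the reactant side, in gas-phase free energy (low modes treated after Grimme, 298 K, 1 atm). Energies and structures were taken from the neural network potential OrbMol v2. This step has a barrier that comes to 8.5 kcal/mol. And the balance between the two sides? The step comes with a reaction energy of -31.5 kcal/mol between the two end minima. One starting conformer lies behind the barrier. The potential imitates ωB97M-V in def2-TZVPD.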